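What could the forecaster see? It had the drawn structures and the bonds that change, and it had no energy, no distance and no charge from the calculation. The step as drawn is `[CH:7]#[N+:5][S-:2].C[C:9]1=[CH:6]CCCC1=O>>C[C@@:9]12C(=O)CCC[C@@H:6]1[CH:7]=[N:5][S:2]2`.

As drawn, from left to right, this step is a 1,3-dipolar cycloaddition of a nitrile sulfide to an alkene.

Partner A is `[CH:7]#[N+:5][S-:2]`, which bears S2, N5 and C7, and partner B is `C[C:9]1=[CH:6]CCCC1=O`, which bears C6 and C9. Partner A is a chain of C7, N5 and S2, with a triple bond from C7 to N5, a positive charge on N5 and a negative charge on S2. Partner B is a six-membered ring that holds a ketone. Its double bond joins C6 to C9, and C9 bears a methyl group and stands next to the carbonyl carbon. As drawn, C7-C6 and S2-C9 form in the same step, and a new ring closes onto C6 and C9.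

The forecaster reasoned that partner A was a reactive, weakly stabilized dipole. It reasoned that partner B should be a good match, with a double bond polarized by the ketone. The methyl group on C9 should cost energy as sulfur approached, and that carbon would have to pyramidalize. Lost conjugation between the double bond and the ketone should add to the barrier. The forecaster concluded that the barrier should come from a balance between the reactive dipole and these costs.

The forecaster mistook C7 for the nucleophilic end of partner A, which in a nitrile sulfide is the sulfur, and pictured C6 as the electron-poor carbon of partner B. It expected the carbon-carbon bond to run ahead of the sulfur-carbon bond. The sulfur-carbon distance should stay the longer one since that bond goes to a larger third-row atom. The forecaster reasoned that two new sigma bonds and a strongly exothermic closure should place the transition state early. Both partners should stay close to their separated geometries there.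

The climb is the thing to pin down before anything else. Unless something else is named, an energy here is an electronic energy at ωB97M-V/def2-TZVP on geometries from B3LYP-D3(BJ)/def2-SVP in the gas phase, and a barrier is counted from the separated molecules. The calculation gives the step a barrier of 8.4 kcal/mol in electronic energy above the separated molecules at ωB97M-V/def2-TZVP//B3LYP-D3(BJ)/def2-SVP in the gas phase. The blind forecast of 13.0 kcal/mol for the barrier in electronic energy above the separated molecules at ωB97M-V/def2-TZVP//B3LYP-D3(BJ)/def2-SVP in the gas phase came out 4.6 kcal/mol too high. Next comes a -48.0 kcal/mol reaction energy in electronic energy between the separate, relaxed molecules of the two sides at ωB97M-V/def2-TZVP//B3LYP-D3(BJ)/def2-SVP in the gas phase.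

Which pair of frontier orbitals stands closer in energy? The gap from the HOMO of partner B to the LUMO of partner A at B3LYP-D3(BJ)/def2-SVP, 6.0 eV, is larger than the gap from the HOMO of partner A to the LUMO of partner B at B3LYP-D3(BJ)/def2-SVP, 4.9 eV.

Does the path pause anywhere on its way to the product? The path runs in one stage.

How close do the atoms stand at the saddle point, and how close in the end? The optimised structures carry a C7-C6 distance of 1.52 Å at the product end of the path and a C7-C6 distance of 2.20 Å at the transition state. The forecast of 2.20 Å for C7-C6 came out exactly right, which counts as a hit. For the sulfur contact the calculation has an S2-C9 distance of 1.89 Å at the product end of the path and an S2-C9 distance of 2.95 Å at the transition state. The forecast of 2.60 Å for S2-C9 came out 0.35 Å too short.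

Distances say where the atoms are. What has happened to the electrons at that point? Charges are IAO charges and bond orders are Wiberg bond orders in the IAO basis, at B3LYP-D3(BJ)/def2-SVP. Between the molecules the saddle point has a net charge of 0.02 e on partner A at the transition state and a net charge of -0.02 e on partner B at the transition state. Sulfur itself carries -0.06 e on S2 at the reactant end of the path and 0.04 e on S2 at the transition state.

How much bonding is present in the new contacts? The saddle point has a bond order of 0.29 for C7-C6 and a bond order of 0.16 for S2-C9. And what of the multiple bonds of the reactants? They stand at a bond order of 2.22 for C7-N5 at the transition state and a bond order of 1.55 for C6-C9.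

How far has each new bond come on its way? C7-C6 has covered 29% of the way to its product bond order, and S2-C9 has covered 17% of the way to its product bond order. On average the two forming bonds stand at 23% of their change in bond order. The two bonds show a synchronicity of 0.75 at the transition state. Along the path S2-C9 lags behind C7-C6. The blind forecast that the transition state would be early holds: this is an early transition state.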